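`[BH3-:8][NH3+:6].Fc1ccccc1[C:9](C1CC1)=[O:4]>>[BH2:8][NH2:6].Fc1ccccc1[C@H:9](C1CC1)[OH:4]`

`[BH3-:8][NH3+:6].Fc1ccc([C:9](C2CC2)=[O:4])cc1>>[BH2:8][NH2:6].Fc1ccc([C@H:9](C2CC2)[OH:4])cc1`

The two reactions drawn here belong to one class: read from left to right, each is a transfer of two hydrogens from an amine borane to a carbonyl group.

The hydrogen source is the same in both reactions: an amine borane, with B8 bonded to N6, three hydrogens on each of these atoms, a formal negative charge on boron and a formal positive charge on nitrogen. H6 is one of the hydrogens on N6, and H8 is one of those on B8. The second reactant is in each case a ketone, whose carbonyl carbon C9 is double-bonded to O4 and carries a cyclopropyl ring and a fluorinated benzene ring. In the 2-fluorophenyl member and the 4-fluorophenyl member alike, H6-O4 and H8-C9 form, while H6-N6 and B8-H8 break. C9-O4 drops to a single bond. The one group that is changed is the place of the fluorine atom on the benzene ring, which is bonded directly to C9. In the 2-fluorophenyl member, fluorine stands on the ring carbon adjacent to the one attached to C9; in the 4-fluorophenyl member, it stands on the ring carbon opposite that attachment point. In neither member does it stand on a reacting atom or next to one. The products are a boron-nitrogen molecule with two hydrogens on each of B8 and N6, and a secondary alcohol in which C9 carries the former H8 and O4 carries the former H6.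

No lower barrier is named where the two lie within 1.0 kcal/mol; the numbers compared are electronic energies in the gas phase; a barrier means, for both members, the height above the separated molecules; both levels use one set of geometries, optimised at B3LYP-D3(BJ)/def2-SVP.

At M06-2X/def2-TZVP the calculation gives 5.2 kcal/mol for the 2-fluorophenyl member and 7.1 kcal/mol for the 4-fluorophenyl member; the 2-fluorophenyl member's is the lower by 1.9 kcal/mol.

At ωB97M-V/def2-TZVP one finds a barrier of 6.8 kcal/mol for the 2-fluorophenyl member and of 8.9 kcal/mol for the 4-fluorophenyl member; between the two lies a gap of 2.1 kcal/mol, the 2-fluorophenyl member being the lower.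

The change from M06-2X/def2-TZVP to ωB97M-V/def2-TZVP moves the 2-fluorophenyl member's barrier by +1.6 kcal/mol and the 4-fluorophenyl member's by +1.8 kcal/mol; the gap, the 4-fluorophenyl member's barrier less the 2-fluorophenyl member's, goes from +1.9 kcal/mol to +2.1 kcal/mol: a move of 0.2 kcal/mol.

For the 85 pairs counted in this class, which 88 reactions make up, the median size of a barrier's move is 1.9 kcal/mol, that of a gap's move 0.2 kcal/mol; 0.3 kcal/mol or less is the move of eight gaps in ten; 49 of the pairs have a gap that is called at M06-2X/def2-TZVP: at ωB97M-V/def2-TZVP the order is kept in 48 of these, turned round in none and too close to call in 1; the count takes in this pair too.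

With a further pair of the class in view, the gap at ωB97M-V/def2-TZVP is usually found within 0.3 kcal/mol of the gap at M06-2X/def2-TZVP; the barriers themselves move at least twice as far: 1.9 kcal/mol in the median against 0.2 kcal/mol; these numbers are on the change of level alone, not on how true either level is.

Worked on this pair: a move of 0.2 kcal/mol, within the allowance of 0.3 kcal/mol; and the order stands: the lower barrier is the 2-fluorophenyl member's at M06-2X/def2-TZVP and at ωB97M-V/def2-TZVP.

How often such an estimate holds was counted on some computed cases of the class; for further cases it may hold less often.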